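The diene `[CH2:1]=[CH:8]/[CH:3]=[CH:5]/Br` carries a bromine atom on C5, one end of its four-carbon chain, while the other end, C1, is an unsubstituted methylene group. The alkene `N#C/[CH:4]=[CH:9]/Cl` bears a cyano group on C4 and a chlorine atom on C9, on opposite sides of the double bond. In the product `N#C[C@H:4]1[CH2:1][CH:8]=[CH:3][C@@H:5](Br)[C@@H:9]1Cl` two new bonds have appeared: C1-C4 forms and C5-C9 forms, so a six-membered carbocycle closes in which the carbon with bromine stands next to the carbon with chlorine. Within the ring, C8-C3 rises to a double bond, whereas C1-C8 drops to a single bond, C3-C5 drops to a single bond and C4-C9 drops to a single bond. At the transition state the reacting atoms form a ring of six atoms, in the endo arrangement. How high does this saddle point lie, and how does the answer depend on the kind of energy in which it is quoted? A convention comes before any value: what follows is electronic energy at ωB97M-V/def2-TZVP on geometries from B3LYP-D3(BJ)/def2-SVP in the gas phase wherever nothing else is named, with each barrier counted from the separated molecules. On this footing the cycloaddition has a barrier in electronic energy above the separated molecules at ωB97M-V/def2-TZVP//B3LYP-D3(BJ)/def2-SVP in the gas phase that comes to 20.3 kcal/mol. The vibrational ground state is the next thing to include, and going from electronic energy to electronic energy with zero-point energy at B3LYP-D3(BJ)/def2-SVP in the gas phase raises the barrier, counted from the separated molecules, by 1.8 kcal/mol. The enthalpy of activation is the difference in enthalpy between the transition state and the starting molecules, that is, the electronic energy with zero-point and thermal contributions included on both sides. For this pair of molecules, going from electronic energy to enthalpy at B3LYP-D3(BJ)/def2-SVP in the gas phase moves the barrier, counted from the separated molecules, by 0.8 kcal/mol, which counts as about the same. What does the free energy do to the value? The harmonic treatment yields a barrier in free energy (harmonic, 1 atm) above the separated molecules at ωB97M-V/def2-TZVP//B3LYP-D3(BJ)/def2-SVP in the gas phase that comes to 35.3 kcal/mol. With the low vibrational modes handled differently, the same saddle point shows a barrier in free energy (low modes after Grimme, 1 atm) above the separated molecules at ωB97M-V/def2-TZVP//B3LYP-D3(BJ)/def2-SVP in the gas phase that comes to 35.9 kcal/mol. The standard state remains to be chosen, and the other choice leads to a barrier in free energy (low modes after Grimme, 1 M) above the separated molecules at ωB97M-V/def2-TZVP//B3LYP-D3(BJ)/def2-SVP in the gas phase that comes to 34.0 kcal/mol.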